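Let us start with what the drawing tells us. The diene `[CH2:8]=[CH:7]/[CH:9]=[CH:4]/Cl` carries a chlorine on C4, one of its two termini; the other terminus, C8, is a plain methylene end, and C9 and C7 are the inner carbons. The aldehyde `[O:1]=[CH:5]C1CC1` has a cyclopropyl ring on the carbonyl carbon C5, and O1 bears nothing else. In the product `Cl[C@H]1C=CC[C@H](C2CC2)O1` we find a six-membered ring with one oxygen in it, the chlorine and the cyclopropyl group on the two carbons next to that oxygen.

Now we read off the bonds. C8-C5 forms and C4-O1 forms. C7-C9 rises to a double bond, while C8-C7 drops to a single bond, C9-C4 drops to a single bond and C5-O1 drops to a single bond. At the saddle point the reacting atoms form a ring of six atoms, and the approach located is the exo one.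

How high is the barrier for closing this ring, and how does the number depend on the level we quote it at? Before any energy we fix our convention: the level is B3LYP-D3(BJ)/def2-SVP in the gas phase and the energies are given in electronic energy, unless something else is named; a barrier is counted from the separated molecules. The optimisation itself delivers a barrier of 24.9 kcal/mol in electronic energy above the separated molecules at B3LYP-D3(BJ)/def2-SVP in the gas phase. For the other side of the step we have a reaction energy in electronic energy between the separate, relaxed molecules of the two sides at B3LYP-D3(BJ)/def2-SVP in the gas phase that comes to -29.3 kcal/mol.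

From here on we optimise nothing anew: the structures we already have are kept, and only the energies are evaluated again. We go through the remaining names on our board one after another. Next on the board we get a barrier of 24.5 kcal/mol in electronic energy above the separated molecules at B3LYP-D3(BJ)/6-31G(d)//B3LYP-D3(BJ)/def2-SVP in the gas phase. Against our starting value, going from B3LYP-D3(BJ)/def2-SVP to B3LYP-D3(BJ)/6-31G(d)//B3LYP-D3(BJ)/def2-SVP, in electronic energy in the gas phase, moves the barrier, counted from the separated molecules, by 0.4 kcal/mol, which counts as about the same. After that the result is a barrier of 27.6 kcal/mol in electronic energy above the separated molecules at B3LYP-D3(BJ)/def2-TZVP//B3LYP-D3(BJ)/def2-SVP in the gas phase. Here going from B3LYP-D3(BJ)/def2-SVP to B3LYP-D3(BJ)/def2-TZVP//B3LYP-D3(BJ)/def2-SVP, in electronic energy in the gas phase, raises the barrier, counted from the separated molecules, by 2.8 kcal/mol.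

What do the next two levels say? We write down that going from B3LYP-D3(BJ)/def2-SVP to M06-2X/6-31G(d)//B3LYP-D3(BJ)/def2-SVP, in electronic energy in the gas phase, raises the barrier, counted from the separated molecules, by 2.0 kcal/mol. The second of them yields a barrier of 28.0 kcal/mol in electronic energy above the separated molecules at M06-2X/6-311+G(d,p)//B3LYP-D3(BJ)/def2-SVP in the gas phase. For that one, going from B3LYP-D3(BJ)/def2-SVP to M06-2X/6-311+G(d,p)//B3LYP-D3(BJ)/def2-SVP, in electronic energy in the gas phase, raises the barrier, counted from the separated molecules, by 3.2 kcal/mol.

One name remains on our board, and for it going from B3LYP-D3(BJ)/def2-SVP to ωB97X-D/6-311+G(d,p)//B3LYP-D3(BJ)/def2-SVP, in electronic energy in the gas phase, raises the barrier, counted from the separated molecules, by 4.1 kcal/mol.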